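Which bonds have to be made and broken in `[CH2:9]=[CH:5][CH:3]=[O:6].CCO[CH:8]=[CH2:4]>>CCO[C@H:8]1[CH2:9][CH:5]=[CH:3][O:6][CH2:4]1`, and what barrier does this step have in two kinds of calculation, set beside the other steps of its class?

As drawn, from left to right, this step is a hetero-Diels-Alder reaction of a heterodiene with an alkene.

Two new bonds have to be made: C9-C8 and O6-C4. No pair of bonded atoms comes apart; what is given up lies in the double bonds. C9-C5 drops to a single bond, C3-O6 drops to a single bond, and C8-C4 drops to a single bond, while C5-C3 rises to a double bond.

The heterodiene is `[CH2:9]=[CH:5][CH:3]=[O:6]`, propenal, with four atoms in a row: C9, C5, C3 and O6. C9 is its methylene end and bears two hydrogens. C5 and C3 each bear one hydrogen, and O6 is the carbonyl oxygen, bonded to C3 alone. The alkene is `[CH2:4]=[CH:8]OCC`, ethyl vinyl ether, with its double bond between C8 and C4. C8 bears one hydrogen and the ethoxy group, attached through that group's oxygen. C4 is a methylene end with two hydrogens. The labels pair the ends: the methylene end C9 meets the substituted carbon C8, and the oxygen O6 meets the unsubstituted carbon C4. At the saddle point the reacting atoms form a ring of six atoms, and the transition state is exo.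

The product `CCO[C@H:8]1[CH2:9][CH:5]=[CH:3][O:6][CH2:4]1` has a new six-membered ring of five carbons and one oxygen. C8 is now a stereocentre bearing the ethoxy group, O6 is a ring ether oxygen between C3 and C4, and the ring's double bond lies between C5 and C3.

On geometries from B3LYP-D3(BJ)/def2-SVP throughout: electronic energies in the gas phase, with barriers from the separated molecules. This step's barrier is 34.2 kcal/mol at B3LYP/def2-SVP and 26.3 kcal/mol at B3LYP-D3(BJ)/def2-SVP: it moves by -7.9 kcal/mol. Over 153 steps of the class, computed alike, that change has a median of -7.4 kcal/mol; its middle eight tenths run from -8.5 kcal/mol to -6.5 kcal/mol: this step lies inside that span. What to allow for on a next step of this class computed alike: 1.1 kcal/mol around the barrier at B3LYP/def2-SVP with the class's median added, as in eight of ten or more of these steps. For this step too the sum came within the allowance: 26.8 kcal/mol, 0.5 kcal/mol from its barrier at B3LYP-D3(BJ)/def2-SVP; taken as it is, the barrier at B3LYP/def2-SVP misses that at B3LYP-D3(BJ)/def2-SVP by 7.9 kcal/mol; this step is itself among the 153 steps counted.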